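`C[Si](C)(C)O[C:8]([CH2:9][O:3][CH:1]=[CH2:7])=[CH2:2]`

The bond C7-C2 forms and the bond O3-C9 breaks as the ether `C=COCC(=C)O[Si](C)(C)C` turns into the aldehyde `C=C(CCC=O)O[Si](C)(C)C`. With the reacting atoms labelled, the reactant is `C[Si](C)(C)O[C:8]([CH2:9][O:3][CH:1]=[CH2:7])=[CH2:2]` and the product is `C[Si](C)(C)O[C:8](=[CH2:9])[CH2:2][CH2:7][CH:1]=[O:3]`. In the same step, C1-O3 rises to a double bond, C9-C8 rises to a double bond, C7-C1 drops to a single bond and C8-C2 drops to a single bond. The reactant is an open chain whose reacting atoms run in the order C7, C1, O3, C9, C8, C2. Both ends of this chain, C7 and C2, are methylene carbons of carbon-carbon double bonds. C1 bears one hydrogen, C9 bears two, and O3 links C1 to C9. At the transition state these atoms form a ring of six atoms, with the shape of a boat. The one substituent on the five carbons of the chain is the trimethylsilyloxy group on C8, whose silicon carries three methyl groups; every other position on these carbons holds hydrogen. In the product the same atoms run in the order C9, C8, C2, C7, C1, O3. C1 is now the aldehyde carbon and still bears its one hydrogen, with O3 as the carbonyl oxygen. C7 and C2 are two adjacent methylene groups that link C1 to C8. The trimethylsilyloxy group stays on C8, and C8 now carries C9 as a methylene end, which makes this end of the product a silyl enol ether. The silicon-oxygen bond and the carbon-oxygen bond from that oxygen to C8 are the same in both structures as drawn. Reactant and product are isomers, and both are acyclic.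

As drawn, this reaction is a Claisen-type [3,3]-sigmatropic rearrangement of an allyl vinyl or allyl aryl ether, sulfide or amine; a card of that class is counted over 54 such reactions that we have computed ourselves, each with a path that joins its two ends; all of them are computed here along the path that passes through a boat-shaped saddle point, and start from a 5-substituted allyl vinyl ether. At ωB97M-V/def2-TZVP//B3LYP-D3(BJ)/def2-SVP in the gas phase, all energies are electronic; a barrier counts from the minimum at the reactant end of the path. Eight of ten barriers of the card lie between 33.5 kcal/mol and 37.6 kcal/mol; the median is 35.9 kcal/mol. The card's test on itself: each member is left out in turn and given the median of the others; the mean absolute error is 1.3 kcal/mol, and 83% of the estimates lie within two kcal/mol. For this reaction the estimate, the median of the other members, is 35.8 kcal/mol. Its calculated barrier is 37.2 kcal/mol. This barrier lies inside the span in which eight of ten of the card's barriers lie. The estimate came out 1.4 kcal/mol too low, a miss about as large as the card's mean error of 1.3 kcal/mol. At the saddle point, C7-C2: between 2.31 Å and 2.43 Å in eight of ten of the card's reactions, 2.38 Å by the card's estimate, 2.44 Å in the calculation; O3-C9: between 1.87 Å and 1.97 Å in eight of ten of the card's reactions, 1.94 Å by the card's estimate, 1.95 Å in the calculation. Judged by how far the bond changes have come, the transition state is central.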